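For the step `CC[CH:9]=[N+:5]=[N-:2].C[C:1]#[C:4]c1ccco1>>CC[C@@H:9]1[N:5]=[N:2][C:4](c2ccco2)=[C:1]1C`, what barrier and what reaction energy does each available level give on the optimised structures of this step?

The reacting atoms at the saddle point form a ring of five atoms: C9, N5, N2, C4 and C1. Read round this ring, C9 and N2 are the two ends of the diazo chain, with N5 between them, and C1 and C4 are the two carbons of the alkyne. C9 carries an ethyl group and one hydrogen, C1 carries a methyl group, and C4 carries the furan ring. Two bonds form: C9-C1 and N2-C4. C9-N5 drops to a single bond. C1-C4, a triple bond in the alkyne, stands as a double bond in the product. The formal charges on N5 and N2 of the diazo group are gone from the product as drawn.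

The step drawn here, read from left to right, is a 1,3-dipolar cycloaddition of a diazo compound to an alkyne.

The saddle point of this step and the minima on both sides were optimised at B3LYP-D3(BJ)/def2-SVP, and every other level named here is a single point on those geometries. How high is the barrier at the level of the geometries themselves, and how much energy separates the two sides? Here the level is B3LYP-D3(BJ)/def2-SVP in the gas phase, energies are told in electronic energy and a barrier is measured from the separated molecules, save where something else is named. The calculation arrives at a barrier that comes to 12.2 kcal/mol above the separated molecules, in electronic energy at B3LYP-D3(BJ)/def2-SVP in the gas phase. Between the two sides of the step it has a reaction energy of -57.3 kcal/mol between the separate, relaxed molecules of the two sides, in electronic energy at B3LYP-D3(BJ)/def2-SVP in the gas phase.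

What do the remaining levels make of the same structures? Three single points remain, and each raises the same two questions, along with the size and sign of its shift.

The first of them yields a barrier that comes to 14.7 kcal/mol above the separated molecules, in electronic energy at M06-2X/6-311+G(d,p)//B3LYP-D3(BJ)/def2-SVP in the gas phase. For the two sides, this single point has a reaction energy of -57.6 kcal/mol between the separate, relaxed molecules of the two sides, in electronic energy at M06-2X/6-311+G(d,p)//B3LYP-D3(BJ)/def2-SVP in the gas phase. Set against B3LYP-D3(BJ)/def2-SVP, M06-2X/6-311+G(d,p)//B3LYP-D3(BJ)/def2-SVP raises the barrier, counted from the separated molecules, by 2.5 kcal/mol; both barriers are in electronic energy in the gas phase.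

What comes from the second single point? Its answer is a barrier that comes to 15.3 kcal/mol above the separated molecules, in electronic energy at ωB97M-V/def2-TZVP//B3LYP-D3(BJ)/def2-SVP in the gas phase, and for the two sides it has a reaction energy of -59.8 kcal/mol between the separate, relaxed molecules of the two sides, in electronic energy at ωB97M-V/def2-TZVP//B3LYP-D3(BJ)/def2-SVP in the gas phase. Set against B3LYP-D3(BJ)/def2-SVP, ωB97M-V/def2-TZVP//B3LYP-D3(BJ)/def2-SVP raises the barrier, counted from the separated molecules, by 3.1 kcal/mol; both barriers are in electronic energy in the gas phase.

And the third? This single point yields a barrier that comes to 17.7 kcal/mol above the separated molecules, in electronic energy at ωB97X-D/def2-TZVP//B3LYP-D3(BJ)/def2-SVP in the gas phase. Its figure for the two sides is a reaction energy of -57.8 kcal/mol between the separate, relaxed molecules of the two sides, in electronic energy at ωB97X-D/def2-TZVP//B3LYP-D3(BJ)/def2-SVP in the gas phase. Set against B3LYP-D3(BJ)/def2-SVP, ωB97X-D/def2-TZVP//B3LYP-D3(BJ)/def2-SVP raises the barrier, counted from the separated molecules, by 5.5 kcal/mol; both barriers are in electronic energy in the gas phase.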